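At the saddle point of `CO[C:4](=[CH2:3])[O:9][CH2:7][C:1](N1CCCC1)=[CH2:8]>>CO[C:4]([CH2:3][CH2:8][C:1](N1CCCC1)=[CH2:7])=[O:9]`, six atoms form the ring in which the bonds change: C3, C4, O9, C7, C1 and C8, arranged as a boat. As drawn, from left to right, this step is a Claisen-type [3,3]-sigmatropic rearrangement of an allyl vinyl or allyl aryl ether, sulfide or amine. In the reactant, the methylene end C3 is double-bonded to C4, and C4 also carries the methoxy group and O9. O9 is joined to the methylene carbon C7, which is attached to C1. C1 bears the pyrrolidine nitrogen and is double-bonded to the methylene end C8. In this step C3-C8 forms and O9-C7 breaks. C4-O9 rises to a double bond, C7-C1 rises to a double bond, C3-C4 drops to a single bond and C1-C8 drops to a single bond. The product therefore holds an ester group at C4, and the nitrogen-bearing C1 now ends in the methylene carbon C7.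

The saddle point and the minima on both sides were optimised at B3LYP-D3(BJ)/def2-SVP in gas phase, and every other level is a single point on those geometries. How high is the barrier at each level, what reaction energy comes with it, and how far does each single point stand from the level of the optimisation? For the numbers that come next, unless the sentence names something else, read every energy as electronic energy at B3LYP-D3(BJ)/def2-SVP in the gas phase and every barrier as measured from the reactant at its lowest located minimum. The optimised structures have a barrier of 25.4 kcal/mol at B3LYP-D3(BJ)/def2-SVP in the gas phase, in electronic energy, above the reactant at its lowest located minimum. The first single point yields a barrier of 27.0 kcal/mol at B3LYP/6-31G(d)//B3LYP-D3(BJ)/def2-SVP in the gas phase, in electronic energy, above the reactant at its lowest located minimum. The second brings a barrier of 24.0 kcal/mol at B3LYP-D3(BJ)/6-31G(d)//B3LYP-D3(BJ)/def2-SVP in the gas phase, in electronic energy, above the reactant at its lowest located minimum. The third comes to a barrier of 32.1 kcal/mol at ωB97X-D/def2-SVP//B3LYP-D3(BJ)/def2-SVP in the gas phase, in electronic energy, above the reactant at its lowest located minimum. The series closes with a barrier of 31.1 kcal/mol at ωB97X-D/def2-TZVP//B3LYP-D3(BJ)/def2-SVP in the gas phase, in electronic energy, above the reactant at its lowest located minimum.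

Now the reaction energies, in the same order of levels. The optimised reactant and product have a -34.5 kcal/mol reaction energy at B3LYP-D3(BJ)/def2-SVP in the gas phase, in electronic energy, between the reactant and the product, each at its lowest located minimum. The first single point yields a -35.6 kcal/mol reaction energy at B3LYP/6-31G(d)//B3LYP-D3(BJ)/def2-SVP in the gas phase, in electronic energy, between the reactant and the product, each at its lowest located minimum. The second brings a -35.6 kcal/mol reaction energy at B3LYP-D3(BJ)/6-31G(d)//B3LYP-D3(BJ)/def2-SVP in the gas phase, in electronic energy, between the reactant and the product, each at its lowest located minimum. The third comes to a -36.7 kcal/mol reaction energy at ωB97X-D/def2-SVP//B3LYP-D3(BJ)/def2-SVP in the gas phase, in electronic energy, between the reactant and the product, each at its lowest located minimum. The series closes with a -36.6 kcal/mol reaction energy at ωB97X-D/def2-TZVP//B3LYP-D3(BJ)/def2-SVP in the gas phase, in electronic energy, between the reactant and the product, each at its lowest located minimum.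

What separates each barrier from that of the optimisation level? For the first single point, with B3LYP-D3(BJ)/def2-SVP as the reference, B3LYP/6-31G(d)//B3LYP-D3(BJ)/def2-SVP gives a barrier, counted from the reactant at its lowest located minimum, that is 1.6 kcal/mol higher, in electronic energy in the gas phase. For the second, with B3LYP-D3(BJ)/def2-SVP as the reference, B3LYP-D3(BJ)/6-31G(d)//B3LYP-D3(BJ)/def2-SVP gives a barrier, counted from the reactant at its lowest located minimum, that is 1.4 kcal/mol lower, in electronic energy in the gas phase. For the third, with B3LYP-D3(BJ)/def2-SVP as the reference, ωB97X-D/def2-SVP//B3LYP-D3(BJ)/def2-SVP gives a barrier, counted from the reactant at its lowest located minimum, that is 6.7 kcal/mol higher, in electronic energy in the gas phase. For the fourth, with B3LYP-D3(BJ)/def2-SVP as the reference, ωB97X-D/def2-TZVP//B3LYP-D3(BJ)/def2-SVP gives a barrier, counted from the reactant at its lowest located minimum, that is 5.7 kcal/mol higher, in electronic energy in the gas phase.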